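Student: How high is the barrier of this rearrangement through the boat, and what does its transition state look like?

Tutor: Let us start with what a forecaster thought on seeing only the structures. The forecaster thought of a rearrangement that runs through a cyclic arrangement of six carbons, in the boat shape. The reactant is `C[C@@:7](C(F)(F)C(F)(F)F)([CH2:9][CH:4]=[CH2:6])[CH:5]=[CH2:8]` and the product is `C/[C:7](C(F)(F)C(F)(F)F)=[CH:5]/[CH2:8][CH2:6][CH:4]=[CH2:9]`. Reading the drawings, C9-C7 breaks and C6-C8 forms. C4-C9 rises to a double bond, and so does C7-C5. C6-C4 drops to a single bond, as does C5-C8. C7 carries a methyl group and a pentafluoroethyl group besides the two unsaturated arms.

The forecaster reasoned from C7. It thought that the bond which has to be cleaved there would be weakened by full substitution. It reasoned that cleavage would turn C7 into a planar alkene carbon, and that the pentafluoroethyl group would stabilise partial radical or allylic character growing at that atom, though this last premise is probably mistaken, since that group is an inductive acceptor that gives a radical little or no stabilisation. The forecaster expected the breaking bond to be only a little stretched at the saddle point, while the forming bond would still be long. The boat shape was expected to cost energy against a chair, through eclipsing along the chain and through the groups at C7 leaning over the ring. The forecaster weighed the help from substitution against that penalty and guessed a barrier on that balance. It judged that the transition state would be central, since breaking and making should both be partly advanced.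

Now to the calculation, geometry before energy. At the saddle point the reacting atoms make a ring of six atoms in the boat shape. For the new bond, the optimised structure has C6-C8 at 2.28 Å at the transition state. The forecast of 2.35 Å for C6-C8 is 0.07 Å longer than the calculated value and counts as a hit. For reference, the finished bond shows C6-C8 at 1.55 Å at the product end of the path. The bond that is given up starts with C9-C7 at 1.56 Å at the reactant end of the path, and the saddle point shows C9-C7 at 2.28 Å at the transition state. On this distance, the forecast of 2.05 Å for C9-C7 is 0.23 Å shorter than the calculated value.

Lengths tell only part of it, and bond orders tell how much bonding is left or already there. A word on definitions: bond orders are Wiberg bond orders in the IAO basis and charges are IAO charges, at B3LYP-D3(BJ)/def2-SVP. The two sigma bonds appear with a C6-C8 bond order of 0.35 at the transition state and a C9-C7 bond order of 0.36. The four bonds of the two allyl parts come with a C4-C9 bond order of 1.47, a C7-C5 bond order of 1.39 and a C6-C4 bond order of 1.50, and the remaining one is a C5-C8 bond order of 1.52. Counted as progress, C6-C8 has covered 36% of the way to its product bond order, and C9-C7 has covered 62% of the way to its product bond order. As to sequence, along the path C9-C7 changes before C6-C8, and the path has a single stage. The computed measure of evenness is a synchronicity of 0.73 at the transition state. In the mean, on average the two forming and breaking bonds stand at 49% of their change in bond order at the transition state. Where the saddle point lies between the two ends: the blind forecast that the transition state would be central holds: this is a central transition state.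

The charges on the four ends can be followed too. In the reactant the calculation has C7 with a charge of 0.01 e at the reactant end of the path and C9 with a charge of -0.23 e. The same two atoms then appear as C7 with a charge of -0.03 e at the transition state and C9 with a charge of -0.27 e.

That leaves your question about the height. One convention has to be fixed for it: energies are given in electronic energy at ωB97X-D/def2-SVP//B3LYP-D3(BJ)/def2-SVP in the gas phase, unless something else is named, and a barrier is counted from the reactant at its lowest located minimum. The overall change is a reaction energy in electronic energy between the separate, relaxed molecules of the two sides at ωB97X-D/def2-SVP//B3LYP-D3(BJ)/def2-SVP in the gas phase that comes to -4.1 kcal/mol. A surrounding medium was also tried: going from the gas phase to the SMD (solvation model based on density) continuum model of acetonitrile at B3LYP-D3(BJ)/def2-SVP, in electronic energy, moves the barrier, counted from the reactant at its lowest located minimum, by 0.0 kcal/mol, which counts as about the same. Likewise, going from the gas phase to the SMD (solvation model based on density) continuum model of toluene at B3LYP-D3(BJ)/def2-SVP, in electronic energy, moves the barrier, counted from the reactant at its lowest located minimum, by 0.2 kcal/mol, which counts as about the same. The functional is another matter to look at, and one of the other levels yields a 35.3 kcal/mol barrier in electronic energy above the reactant at its lowest located minimum at B3LYP-D3(BJ)/def2-SVP in the gas phase. A further one yields a 44.6 kcal/mol barrier in electronic energy above the reactant at its lowest located minimum at ωB97M-V/def2-TZVP//B3LYP-D3(BJ)/def2-SVP in the gas phase. The climb from the reactant to the boat saddle point comes out as a 44.4 kcal/mol barrier in electronic energy above the reactant at its lowest located minimum at ωB97X-D/def2-SVP//B3LYP-D3(BJ)/def2-SVP in the gas phase. The blind forecast of 37.0 kcal/mol for the barrier in electronic energy above the reactant at its lowest located minimum at ωB97X-D/def2-SVP//B3LYP-D3(BJ)/def2-SVP in the gas phase lies 7.4 kcal/mol under the calculated value.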